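`CC[CH:9]=[N+:3]=[N-:6].FC(F)(F)[N:2]=[CH2:4]`

The ring in which the bonds change has five atoms, C9, N3, N6, N2 and C4, and the drawn reaction shows where each one starts and ends: `CC[CH:9]=[N+:3]=[N-:6].FC(F)(F)[N:2]=[CH2:4]>>CC[C@@H:9]1[N:3]=[N:6][N:2](C(F)(F)F)[CH2:4]1`. The step drawn here, read from left to right, is a 1,3-dipolar cycloaddition of a diazo compound to an imine. Partner A is `CC[CH:9]=[N+:3]=[N-:6]`, which bears N3, N6 and C9, and partner B is `[CH2:4]=[N:2]C(F)(F)F`, which bears N2 and C4.

Before any calculation, the drawing tells me what has to happen. C9-C4 forms and N6-N2 forms, and these two new bonds close the ring. C9-N3 drops to a single bond and C4-N2 drops to a single bond. An ethyl group sits on C9, a trifluoromethyl group sits on N2, and C4 is a methylene end. That leaves me with some plain questions. Do the two new bonds build at the same pace? Which partner gives up electrons? What does it cost to bend each partner into shape, and how high is the climb?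

How long are the two new bonds at the saddle point? The optimised structure has lengths of 2.02 Å for C9-C4 and 2.45 Å for N6-N2 at the transition state. The finished ring has C9-C4 measuring 1.54 Å at the product end of the path and N6-N2 measuring 1.39 Å.

The bond orders are of Wiberg's kind, in the IAO basis and the charges are IAO charges, at B3LYP-D3(BJ)/def2-SVP. Which new bond has come further? The bond order of N6-N2 at the transition state, 0.19, is smaller than that of C9-C4, 0.47. In terms of progress, C9-C4 has covered 45% of the way to its product bond order at the transition state, and N6-N2 has covered 17% of the way to its product bond order. Along the path C9-C4 changes before N6-N2.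

Where on the path does this point lie, and is there any stop on the way? The transition state is early, and the path has a single stage.

Now the electrons. Partner A has given up 0.30 e of charge at the transition state, and partner B has taken up 0.30 e of charge at the transition state.

Next come the energies, and what follows is electronic energy at ωB97M-V/def2-TZVP on geometries from B3LYP-D3(BJ)/def2-SVP in the gas phase, with each barrier counted from the complex of the two partners, wherever nothing else is named. For the cost of bending the partners, the electronic distortion energy of partner B at B3LYP-D3(BJ)/def2-SVP in the gas phase, 11.4 kcal/mol, is smaller than that of partner A, 14.2 kcal/mol. Paying for that is an electronic interaction energy of -22.6 kcal/mol between the two distorted partners at the transition state at B3LYP-D3(BJ)/def2-SVP in the gas phase.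

So how high is the climb? The calculation arrives at a 7.6 kcal/mol barrier above the complex of the two partners, in electronic energy at ωB97M-V/def2-TZVP//B3LYP-D3(BJ)/def2-SVP in the gas phase.

And where does the step end? The path closes with a -29.0 kcal/mol reaction energy between the minima at the two ends of the path, in electronic energy at ωB97M-V/def2-TZVP//B3LYP-D3(BJ)/def2-SVP in the gas phase.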